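`C=[CH:8][N:3]([NH-:6])[CH:1]=[NH2+]`

Three atoms make up the ring in which this step happens: C1, N3 and C8. In the starting material `C=[CH:8][N:3]([NH-:6])[CH:1]=[NH2+]` the central nitrogen N3 carries three things: the vinyl group through C8, the anionic nitrogen N6, and the carbon C1, which is drawn with a double bond to a positively charged amino nitrogen. In the product `[H]/[N:6]=[N:3]/[CH:1](N)[CH:8]=C` the vinyl group stands on C1, which now also bears a plain amino group, and N3 is doubly bonded to N6. The vinyl carbon therefore moves from nitrogen to the neighbouring carbon. C1-C8 forms and C8-N3 breaks, while C1 and N3 stay joined throughout, so at some point all three atoms are linked in a triangle. Next to this, N3-N6 rises to a double bond.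

Several things are open. How high is the climb for a shift through so small a ring? Where on the way does the top lie? Does the vinyl carbon let go of nitrogen and take hold of carbon in separate moves, or in one?

Two conventions are needed to follow the path. On the bonds, by bond order is meant the Wiberg bond order in the IAO basis. On the energies, what follows is electronic energy at B3LYP-D3(BJ)/def2-SVP in the gas phase wherever nothing else is named, with each barrier counted from the minimum at the reactant end of the path.

The place to look is the middle of the migration, where C8 is held between its old partner and its new one. The calculation finds that at 50% of the stretch of the path in which the bonds change the electronic energy at B3LYP-D3(BJ)/def2-SVP in the gas phase is 34.4 kcal/mol above the minimum at the reactant end of the path, with C1-C8 at 1.90 Å (bond order 0.37), C8-N3 at 1.63 Å (0.68). Both contacts of C8 can be read there side by side, as lengths and as bond orders.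

How much further is it to the top? As to its position, the transition state comes at 54% of the stretch of the path in which the bonds change. The saddle point stands for a 34.7 kcal/mol barrier in electronic energy above the minimum at the reactant end of the path at B3LYP-D3(BJ)/def2-SVP in the gas phase. An energy at the second level on the same geometries gives a 34.7 kcal/mol barrier in electronic energy above the minimum at the reactant end of the path at ωB97M-V/def2-TZVP//B3LYP-D3(BJ)/def2-SVP in the gas phase.

Next comes the question of sequence for the two bonds at C8. In the computed path, along the path C1-C8 and C8-N3 change together.

What remains is the far end of the stretch, where the vinyl group has arrived on C1. The things to check are what is left of the old link to nitrogen, how the new carbon-carbon link stands, and where the energy has settled relative to the start. Near the product end, at 99% of the stretch of the path in which the bonds change the electronic energy at B3LYP-D3(BJ)/def2-SVP in the gas phase is 1.4 kcal/mol above the minimum at the reactant end of the path, with C1-C8 at 1.57 Å (bond order 0.92), C8-N3 at 2.14 Å (0.07).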